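`C[C@@:6]1([CH:5]=O)[CH:1]=[CH:3][CH:2]=[C:9]1[N+](=O)[O-]`

Two bonds are the ones to look for, C5-C1 and C5-C6, one to be made and one to be broken, and you will find them in this reaction: `C[C@@:6]1([CH:5]=O)[CH:1]=[CH:3][CH:2]=[C:9]1[N+](=O)[O-]>>C[C:6]1=[C:9]([N+](=O)[O-])[CH:2]=[CH:3][C@H:1]1[CH:5]=O`. The step drawn here, read from left to right, is a [1,5]-sigmatropic shift of an acyl group around a cyclopentadiene ring.

Start with the reactant on the left. What do you have there? A five-membered ring of carbon atoms, which you read around as C6, C1, C3, C2 and C9. C6 is the one ring atom that carries no double bond. It bears a methyl group and a formyl group, whose carbon is C5, and it is a stereocentre as drawn. C1 and C3 are joined by a double bond, and so are C2 and C9, with the single bond C3-C2 between those two double bonds. C1, C3 and C2 each bear one hydrogen. C9 bears the nitro group.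

Now look at the two ring neighbours of C6. Which one receives the formyl group? C1, the neighbour that bears a hydrogen, and not C9, the one that bears the nitro group. C5-C6 breaks and C5-C1 forms, and C5 keeps its oxygen and its hydrogen.

What must the ring bonds do in the same step? C1-C3 drops to a single bond, and C2-C9 drops to a single bond. C3-C2 rises to a double bond, and C6-C9 rises to a double bond.

And what is new in the product on the right? The five-membered ring now holds its double bonds between C6 and C9 and between C3 and C2. The new stereocentre is C1, which bears the formyl group and a hydrogen. C6 bears the methyl group alone.

Counted from the reactant at its lowest located minimum; in this class one molecule passes through the saddle point; all at B3LYP-D3(BJ)/def2-SVP, geometries and harmonic frequencies too, as an ideal gas at 298.15 K and 1 atm. Added here are the changes in zero-point energy and thermal enthalpy and the entropy term, which is minus the temperature times the change in entropy. A correction of -0.8 kcal/mol leads from 14.4 kcal/mol in electronic energy to 13.6 kcal/mol in free energy. 145 reactions of the class are counted: their median correction is -0.6 kcal/mol, and four of five run from -1.4 kcal/mol to +0.1 kcal/mol; here it lies inside that range. Taking 0.6 kcal/mol off the electronic barrier of each of these reactions gave the one in free energy to within 0.8 kcal/mol in at least four cases in five: the margin to keep. Here: 13.8 kcal/mol with the median correction, 13.6 kcal/mol by the calculation: 0.2 kcal/mol apart, inside the margin.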